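Take the groups around the reacting atoms in `CC(C)(C)[C:9](=[CH2:2])[CH2:8][O:4][C:3](C)=[S:5]>>CC(C)(C)[C:9]([CH2:2][S:5][C:3](C)=[O:4])=[CH2:8]`. C9 bears a tert-butyl group and links the methylene C2, through a double bond, to the methylene C8. C8 holds O4, and on the other side of O4 stands C3, which bears a methyl group and is double-bonded to S5.

What has to change? S5-C2 forms and O4-C8 breaks. C3-O4 rises to a double bond and S5-C3 drops to a single bond; C8-C9 rises to a double bond and C9-C2 drops to a single bond. The step drawn here, read from left to right, is a concerted [3,3] rearrangement of an O-allylic thiono compound to the S-allylic thiolo compound. By bond order is meant the Wiberg bond order in the IAO basis, by charge the IAO charge, at B3LYP-D3(BJ)/def2-SVP.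

So you have questions to settle. Which of the two bonds moves sooner, the one forming or the one breaking? How far has each come at the transition state, and how high does that point lie?

Begin with the geometry. At the transition state the reacting atoms form a ring of six atoms, in the chair shape. For scale, take O4-C8 measuring 1.44 Å at the reactant end of the path and S5-C2 measuring 1.84 Å at the product end of the path. At the transition state you find lengths of 2.63 Å for S5-C2 and 1.92 Å for O4-C8 at the transition state.

How far has each bond come? In the calculation, S5-C2 has covered 27% of the way to its product bond order, and O4-C8 has covered 54% of the way to its product bond order. As for the sequence, along the path O4-C8 changes before S5-C2. The path has a single stage, and the transition state is central.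

What motion crosses the top? The optimised structure has a single imaginary frequency of 390i cm-1, and of the stretching of the two forming and breaking bonds in the imaginary mode, O4-C8 makes up 75%.

And the charge on the two heteroatoms? Set O4 with a charge of -0.30 e at the reactant end of the path beside O4 with a charge of -0.40 e at the transition state. At the other heteroatom you find S5 with a charge of -0.18 e at the reactant end of the path and S5 with a charge of -0.18 e at the transition state.

Now for the height of the climb. Barriers are counted from the minimum at the reactant end of the path; unless something else is named they are given in electronic energy, in the gas phase, at ωB97M-V/def2-TZVP//B3LYP-D3(BJ)/def2-SVP. The calculation gives a barrier of 32.5 kcal/mol above the minimum at the reactant end of the path, in electronic energy at ωB97M-V/def2-TZVP//B3LYP-D3(BJ)/def2-SVP in the gas phase.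

And where does the step end? It closes with a -12.2 kcal/mol reaction energy between the minima at the two ends of the path, in electronic energy at ωB97M-V/def2-TZVP//B3LYP-D3(BJ)/def2-SVP in the gas phase.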